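`C[C:3](=[O:6])[C:5](C(F)(F)F)=[C:7]=[O:9].C[C:1](C(F)(F)F)=[O:2]>>C[C:3]1=[C:5](C(F)(F)F)[C:7](=[O:9])[O:2][C@:1](C)(C(F)(F)F)[O:6]1`

`C[C:3](=[O:6])[C:5](c1ccncc1)=[C:7]=[O:9].C[C:1](C(F)(F)F)=[O:2]>>C[C:3]1=[C:5](c2ccncc2)[C:7](=[O:9])[O:2][C@@:1](C)(C(F)(F)F)[O:6]1`

The two reactions drawn here belong to one class: read from left to right, each is a [4+2] cycloaddition of an alpha-oxoketene with a carbonyl compound to a 1,3-dioxin-4-one.

One change separates the two reactions: the group on C5. The trifluoromethyl member has a trifluoromethyl group there, and the 4-pyridyl member has a 4-pyridyl ring, bound through the ring carbon opposite the nitrogen. Every other atom is drawn alike, except that C1 has opposite configurations in the two products; that hand is arbitrary, as each reaction gives both enantiomers. Note to self: the partner in both is the same ketone, with C1 as its carbonyl carbon, double-bonded to O2 and carrying a methyl and a trifluoromethyl group. That trifluoromethyl group is not the one that varies.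

The other molecule is the alpha-oxoketene: C5 is double-bonded to C7, C7 is double-bonded to O9, and C5 also carries an acetyl unit, with C3 as its carbonyl carbon and O6 as its oxygen. In both members two bonds form: O6-C1 and C7-O2. No bond is drawn as breaking outright. The drawn double bonds shift instead: C3-O6 drops to a single bond, C5-C7 drops to a single bond, C1-O2 drops to a single bond, and C3-C5 rises to a double bond. The varied group sits on C5, which forms no new bond itself; C5 is bonded directly to C3 and C7, and C7 is one end of a forming bond.

Each product is a six-membered ring holding two oxygens. Going round it: C1, O2, C7, C5, C3, O6, and back to C1. C7 keeps O9 as a ring carbonyl, C3 keeps its methyl, C1 keeps its methyl and trifluoromethyl group, and C5 keeps the varied group on the ring double bond.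

For either member a barrier is the height above the separated molecules; electronic energy and the gas phase apply to every barrier here; both levels use one set of geometries, optimised at B3LYP-D3(BJ)/def2-SVP; at 1.0 kcal/mol or less a gap counts as too close to call.

At M06-2X/def2-TZVP the calculation gives 5.8 kcal/mol for the trifluoromethyl member and 8.2 kcal/mol for the 4-pyridyl member; the gap is 2.4 kcal/mol, and the lower barrier is the trifluoromethyl member's.

At ωB97M-V/def2-TZVP, the trifluoromethyl member has a barrier of 4.2 kcal/mol and the 4-pyridyl member one of 5.6 kcal/mol: the trifluoromethyl member has the lower barrier, by 1.4 kcal/mol.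

Set against M06-2X/def2-TZVP, ωB97M-V/def2-TZVP moves the trifluoromethyl member's barrier by -1.6 kcal/mol and the 4-pyridyl member's by -2.6 kcal/mol; taken as the 4-pyridyl member's barrier less the trifluoromethyl member's, the gap is +2.4 kcal/mol at M06-2X/def2-TZVP and +1.4 kcal/mol at ωB97M-V/def2-TZVP, a move of 1.0 kcal/mol.

For the 628 pairs counted in this class, which 377 reactions make up, a barrier's move has a median size of 1.3 kcal/mol, a gap's move one of 0.3 kcal/mol, and eight of ten gaps move by no more than 0.6 kcal/mol; 302 of the pairs have a gap that is called at M06-2X/def2-TZVP: at ωB97M-V/def2-TZVP the order is kept in 245 of these, turned round in none and too close to call in 57; this pair is one of those counted.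

Should a further pair of this class come up, the gap at ωB97M-V/def2-TZVP is estimated as the gap at M06-2X/def2-TZVP, plus or minus 0.6 kcal/mol in eight cases of ten; a single barrier is another matter: its median move, 1.3 kcal/mol, is at least twice the gap's, 0.3 kcal/mol; what is counted is what the change of level does to a pair's gap, not the error of either level.

With 1.0 kcal/mol, the move of this pair's gap lies beyond the allowance of 0.6 kcal/mol; the order of the two holds, with the trifluoromethyl member the lower at M06-2X/def2-TZVP as at ωB97M-V/def2-TZVP.

How often such an estimate holds was counted on some computed cases of the class; for further cases it may hold less often.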